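`[cH:1]1[cH:6][n:5][n:10][cH:11][n:2]1.CC(=O)O[CH:3]=[CH2:7]>>CC(=O)O[C@@H:3]1[C@@H:11]2[N:10]=[N:5][C@@H:6]([CH:1]=[N:2]2)[CH2:7]1`

`[cH:1]1[cH:6][n:5][n:10][cH:11][n:2]1.[CH2:7]=[CH2:3]>>[CH:1]1=[N:2][C@@H:11]2[N:10]=[N:5][C@H:6]1[CH2:7][CH2:3]2`

The two reactions drawn here belong to one class: read from left to right, each is a Diels-Alder reaction of an azine with an alkene or allene.

Both members share the azine, a triazine: a six-membered ring of three carbons and three nitrogens. Going round it: C1, C6, N5, N10, C11, N2, and back to C1. Each member also brings an alkene, with C3 and C7 as its two carbons. In both, C6-C7 forms and C11-C3 forms, so the alkene adds across C6 and C11, the two ring carbons opposite each other. No bond is drawn as breaking. C7-C3 drops to a single bond. N5-N10 rises to a double bond, and C1-N2 rises to a double bond. C6-N5, N10-C11, C1-C6 and C11-N2 each drop to a single bond.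

The one change is on C3. The acetoxy member has an acetoxy group there, bound through its ether oxygen, and the hydrogen member has a hydrogen in that place. So the group sits directly on a reacting atom, one that takes a new bond to the ring.

Each product is a bicycle with C6 and C11 as bridgeheads, joined by three bridges of two atoms each: N5 and N10, C1 and N2, C7 and C3. In the acetoxy member's product, the acetoxy group stays on C3, on the all-carbon bridge.

The zero of both barriers is the separated molecules; the numbers compared are barriers at B3LYP-D3(BJ)/def2-SVP in the gas phase; both kinds of energy rest on the geometries computed at B3LYP-D3(BJ)/def2-SVP, and the harmonic frequencies are computed there too; gaps of 1.0 kcal/mol or less are left uncalled; 298.15 K and 1 atm, ideal gas, are the conditions of the free energies; the free energy, unlike the electronic energy, counts that two separate molecules give up free motion to reach one saddle point.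

In electronic energy the calculation gives 17.1 kcal/mol for the acetoxy member and 14.9 kcal/mol for the hydrogen member; the gap is 2.2 kcal/mol, and the lower barrier is the hydrogen member's.

For the acetoxy member the barrier in free energy is 32.3 kcal/mol, for the hydrogen member it is 28.8 kcal/mol; between the two lies a gap of 3.5 kcal/mol, the hydrogen member being the lower.

With the change of the kind of energy the acetoxy member's barrier moves by +15.2 kcal/mol and the hydrogen member's by +13.9 kcal/mol; with its sign, as the hydrogen member's barrier less the acetoxy member's, the gap reads -2.2 kcal/mol and then -3.5 kcal/mol: a move of 1.3 kcal/mol.

Among 319 counted pairs that 277 reactions of the class form, the sizes of the moves have these medians: 15.9 kcal/mol for a barrier, 0.6 kcal/mol for a gap; for eight of ten gaps the move is 1.1 kcal/mol or less; of the 193 pairs with a called gap in electronic energy the order is the same in free energy for 157, the other way round for none and too close to call for 36; this pair is among those counted.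

Should a further pair of this class come up, what the gap is in electronic energy serves as the estimate in free energy, and eight of ten stay within 1.1 kcal/mol of that; a barrier by itself moves by 15.9 kcal/mol in the median, at least twice as far as a gap (0.6 kcal/mol); these numbers leave aside how near the harmonic treatment comes to the truth.

For this pair the gap's move is 1.3 kcal/mol: beyond the 1.1 kcal/mol that covers eight cases of ten; the hydrogen member has the lower barrier in electronic energy and in free energy alike: the order holds.

How often such an estimate holds was counted on some computed cases of the class; for further cases it may hold less often.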